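Let me begin with what the forecaster could see, and what it could not. It saw the structures. It saw which bonds change, the level, the medium and what was asked. It saw no number of the calculation. I will start where it started, on the drawing.

The step as drawn is `Fc1cc(F)cc([CH2:3][OH:8])c1.COC[C:4](C)=[O:1]>>Fc1cc(F)cc([CH:3]=[O:8])c1.COC[C@H:4](C)[OH:1]`. The step drawn here, read from left to right, is an uncatalysed transfer of two hydrogens from an alcohol to a carbonyl group. Partner A is `[OH:8][CH2:3]c1cc(F)cc(F)c1`, which bears C3, H8, H3 and O8, and partner B is `COC[C:4](C)=[O:1]`, which bears O1 and C4.

I read the drawing atom by atom. In partner A, C3 sits on a ring with two fluorines. C3 bears H3 and O8, and O8 bears H8. In partner B, C4 carries a methyl group and a methoxymethyl group, and it is double-bonded to O1. Now the changes. H3-C3 breaks and H3-C4 forms. O8-H8 breaks and H8-O1 forms. That makes two bonds formed and two broken. On the drawing, C3-O8 rises to a double bond and C4-O1 drops to a single bond. The right side holds an aldehyde and a secondary alcohol. So much is plain from the structures.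

Now the forecaster's line of thought, step by step. The forecaster reasoned that no metal centre would hold the two oxygens together. It reasoned that the transfer would have to pay for bending both hydrogens into a ring. It thought that building up charge separation would add to that price. Then come the substituents. The forecaster thought the two fluorines would make C3 a poorer hydride donor, which should raise the barrier. It expected the methoxymethyl group to make C4 a somewhat better hydride acceptor, and that should lower the barrier a little.

Next comes the balance of the whole step. The forecaster judged that turning a primary alcohol and a ketone into an aldehyde and a secondary alcohol should be mildly uphill. It argued that an aldehyde would be less stabilized than a ketone. The forecaster concluded that the transition state would be central. H8-O1 was expected to be partly made there, and H3-C3 was expected to be clearly stretched. It guessed a figure for the barrier and a length for each of those two bonds.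

I leave the forecast there and turn to the calculation. I will take energy, then lengths, then bond orders. I want the convention fixed before any energy: here the level is ωB97M-V/def2-TZVP//B3LYP-D3(BJ)/def2-SVP in the gas phase, energies are told in electronic energy and a barrier is measured from the complex of the two partners, save where something else is named.

I begin with what it costs to deform the two partners, counted from the separated molecules. The 48.2 kcal/mol of electronic energy to distort partner A, the 16.1 kcal/mol of electronic energy to distort partner B and the electronic interaction energy of -48.8 kcal/mol between them add up to the barrier of 15.5 kcal/mol in electronic energy above the separated molecules at B3LYP-D3(BJ)/def2-SVP in the gas phase. The electronic distortion energy of partner B at B3LYP-D3(BJ)/def2-SVP in the gas phase, 16.1 kcal/mol, is smaller than that of partner A, 48.2 kcal/mol.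

Now I count from the complex of the two partners. The climb from there comes to a 36.3 kcal/mol barrier at ωB97M-V/def2-TZVP//B3LYP-D3(BJ)/def2-SVP in the gas phase, in electronic energy, above the complex of the two partners. The blind forecast of 38.0 kcal/mol for the barrier in electronic energy above the complex of the two partners at ωB97M-V/def2-TZVP//B3LYP-D3(BJ)/def2-SVP in the gas phase proved 1.7 kcal/mol too high, which counts as a hit. Between the two ends stands a 4.9 kcal/mol reaction energy at ωB97M-V/def2-TZVP//B3LYP-D3(BJ)/def2-SVP in the gas phase, in electronic energy, between the minima at the two ends of the path.

Energy is settled, so I go to the geometry. I take the bond that C3 gives up. The path starts with H3-C3 at 1.11 Å at the reactant end of the path, and the saddle point has H3-C3 at 1.34 Å at the transition state. The forecast of 1.35 Å for H3-C3 proved 0.01 Å too long, which counts as a hit.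

Now the oxygen side. I find H8-O1 at 0.97 Å at the product end of the path, against H8-O1 at 1.18 Å at the transition state. The forecast of 1.15 Å for H8-O1 proved 0.03 Å too short, which counts as a hit. Two bonds remain, and the optimised structure has H3-C4 at 1.35 Å and O8-H8 at 1.21 Å.

Lengths alone leave one question open: how far has each bond come? I need the scale for that. The charges are IAO charges and the bond orders are of Wiberg's kind, in the IAO basis, at B3LYP-D3(BJ)/def2-SVP. I look at the two bonds that form. The bond order of H3-C4 at the transition state, 0.44, and that of H8-O1, 0.45, are about the same. I look at the two that break. The bond order of H3-C3 at the transition state, 0.47, and that of O8-H8, 0.42, are about the same. The two bonds between carbon and oxygen stand at C3-O8 with a bond order of 1.30 at the transition state and C4-O1 with a bond order of 1.28.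

One more reading settles it. The four forming and breaking bonds have made 49% of their change in bond order on average, and the calculation has a synchronicity of 0.99 at the transition state. Along the path the bonds change in one stage. The blind forecast that the transition state would be central holds: this is a central transition state.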